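`Cc1ccc([C:8](=[O:9])[CH:10]=[C:2]=[O:7])cc1.C[CH:3]=[O:1]>>Cc1ccc([C:8]2=[CH:10][C:2](=[O:7])[O:1][C@H:3](C)[O:9]2)cc1`

`c1ccc(O[C:8]([CH:10]=[C:2]=[O:7])=[O:9])cc1.C[CH:3]=[O:1]>>C[C@@H:3]1[O:9][C:8](Oc2ccccc2)=[CH:10][C:2](=[O:7])[O:1]1`

The pair shown is made of two reactions of a single class: from left to right as drawn, a [4+2] cycloaddition of an alpha-oxoketene with a carbonyl compound to a 1,3-dioxin-4-one each time.

Both reactions share the same aldehyde partner, `C[CH:3]=[O:1]`, and in both the bonds that change lie between the same labelled atoms. The left-hand side of each reaction holds two separate molecules: that aldehyde, with its C3-O1 double bond, and an alpha-oxoketene, in which C8 carries O9 as a carbonyl oxygen and C10 is doubly bonded to C2. The right-hand side of each reaction is one molecule with a six-membered ring that holds two oxygen atoms. Its ring runs O1, C2, C10, C8, O9, C3 and closes back on O1, with O7 outside the ring on C2. Two new bonds join the two molecules: O9-C3 and C2-O1. No pair of bonded atoms comes apart. O9-C8 drops to a single bond, C10-C2 drops to a single bond and C3-O1 drops to a single bond, while C8-C10 rises to a double bond.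

The one group that is changed stands on C8. In the 4-methylphenyl member it is bonded to C8 through a ring carbon; in the phenoxy member it is bonded to C8 through its oxygen. On the left-hand side C8 is the carbonyl carbon of the alpha-oxoketene, and on the right-hand side it is the ring carbon between O9 and C10. On both sides, in each member, the group sits directly on an atom whose bonds change.

Neither the kind of energy nor the level changes: each number is an electronic reaction energy at B3LYP-D3(BJ)/def2-SVP; the structures of reactants and products were optimised once, in the gas phase, and both media use them; both reaction energies are defined alike: the difference between the separate, relaxed molecules of the two sides, with the left-hand side subtracted; lower means further towards the negative; at 1.0 kcal/mol or less apart, two reaction energies are too close to call.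

In the gas phase, -34.6 kcal/mol is computed as the reaction energy of the 4-methylphenyl member, -22.0 kcal/mol as that of the phenoxy member: the 4-methylphenyl member is lower in reaction energy by 12.6 kcal/mol.

The 4-methylphenyl member's reaction energy in a conductor-like polarizable continuum model of toluene amounts to -33.7 kcal/mol, the phenoxy member's to -21.7 kcal/mol: the 4-methylphenyl member is lower in reaction energy by 12.0 kcal/mol.

Run the phenoxy member's reaction forwards and the 4-methylphenyl member's backwards, on paper: the energy of that exchange is the phenoxy member's reaction energy less the 4-methylphenyl member's.

Putting the conductor-like model of toluene in place of the gas phase shifts the 4-methylphenyl member's reaction energy by +0.9 kcal/mol and the phenoxy member's by +0.3 kcal/mol; the difference between the two changes by 0.6 kcal/mol, from +12.6 kcal/mol to +12.0 kcal/mol.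

For 824 pairs from 468 reactions of the class, by size, reaction energies shift by 0.9 kcal/mol in the median and differences change by 0.3 kcal/mol; eight in ten differences change by no more than 0.6 kcal/mol; 551 pairs can be ranked in the gas phase, and in the conductor-like model of toluene the ranking is unchanged in 524, reversed in none and lost, as too close, in 27; that count includes this pair.

For one more pair from the class, no correction is applied: the difference in the gas phase is taken over in the conductor-like model of toluene, and eight times out of ten that misses by 0.6 kcal/mol or less; in 524 of the 551 ranked pairs the lower member stays the same; one reaction energy alone shifts by 0.9 kcal/mol in the median, at least double the 0.3 kcal/mol of a difference; what is measured is the change of medium, not the error of the continuum model.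

The rule, applied to this pair, misses by 0.6 kcal/mol, within the 0.6 kcal/mol allowed; and the 4-methylphenyl member keeps the lower reaction energy from the gas phase to the conductor-like model of toluene.

How often such an estimate holds was counted on some computed cases of the class; for further cases it may hold less often.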